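At the reactant end of the path stands the open chain `C/[N:8]=[C:9](\N)[CH:6]=[C:1](C)C`. Its backbone runs over four atoms: the imine nitrogen N8, which bears a methyl group, the amidine carbon C9, which bears the amino group, the methine carbon C6, and the alkene carbon C1, which bears two methyl groups. As drawn, N8 and C9 share a double bond, C9 and C6 a single bond, and C6 and C1 a double bond. N8 and C1 are the two ends of this chain and have no bond to each other.

The product `C[N:8]1[C:1](C)(C)[CH:6]=[C:9]1N` is a four-membered ring made of the same four atoms. The drawn structures show what has to happen. C1-N8 forms and closes the ring. C1-C6 drops to a single bond. C9-C6 rises to a double bond. C9-N8 drops to a single bond. The methyl groups and the amino group stay on the atoms that held them. In the transition state the reacting atoms form a ring of four atoms, the ring that the product keeps.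

Several things are open. How high is the barrier of this ring closure? Where on the path does the transition state lie? How long is the contact between the two chain ends at different places on the path, and how much bonding does it carry there? Does the path pass through one stage or through several?

Two conventions are needed to follow the path. For the bonding, the bond orders are of Wiberg's kind, in the IAO basis and the charges are IAO charges. For the heights, energies are given in electronic energy at B3LYP-D3(BJ)/def2-SVP in the gas phase, unless something else is named, and a barrier is counted from the minimum at the reactant end of the path.

The quantity to watch is the distance between the two chain ends, since it belongs to the only bond that is new in the drawing. A place on the way up gives a reading of it: 27% into the stretch of the path in which the bonds change, the electronic energy at B3LYP-D3(BJ)/def2-SVP in the gas phase stands at 42.8 kcal/mol above the minimum at the reactant end of the path; C1-N8 is 2.24 Å long (bond order 0.25).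

The next thing to look for is the top of the profile and its place on the path. In the calculation, the transition state lies at 49% of the stretch of the path in which the bonds change. The new bond has its own mark on the same scale: C1-N8 is half changed at 49% of that stretch. As for the character of the saddle point, judged by how far the bond changes have come, the transition state is central. On the number of stages, the path runs in one stage.

The height of the top is the next question. The calculation gives a barrier of 46.0 kcal/mol in electronic energy above the minimum at the reactant end of the path at B3LYP-D3(BJ)/def2-SVP in the gas phase. A single-point energy on the same geometries gives a barrier of 45.8 kcal/mol in electronic energy above the minimum at the reactant end of the path at ωB97M-V/def2-TZVP//B3LYP-D3(BJ)/def2-SVP in the gas phase.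

Beyond the top, attention goes back to the ring-closing contact and to the energy that remains near the product end of the bond changes. There the calculation finds the following state of the ring: 99% into the stretch of the path in which the bonds change, the electronic energy at B3LYP-D3(BJ)/def2-SVP in the gas phase stands at 31.8 kcal/mol above the minimum at the reactant end of the path; C1-N8 is 1.63 Å long (bond order 0.87).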